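`O=[C:3]1[CH:2]=[C:8](c2ccccc2)[C@H:1]1c1cccnc1`

The bonds to be made and broken among C1, C2, C3 and C8 can be read from the labelled reaction: `O=[C:3]1[CH:2]=[C:8](c2ccccc2)[C@H:1]1c1cccnc1>>O=[C:3]=[CH:2]/[C:8](c1ccccc1)=[CH:1]\c1cccnc1`. As drawn, from left to right, this step is an electrocyclic ring opening of a cyclobutenone to a vinylketene. The reactant is a four-membered carbocycle whose ring runs through C3, C2, C8 and C1. C3 is the carbonyl carbon of this ring and bears the exocyclic oxygen, and the ring's carbon-carbon double bond joins C2 and C8. C1 is the one saturated ring carbon and a stereocentre with a defined configuration as drawn. It carries one hydrogen and a pyridyl group, attached through the ring carbon beta to the pyridine nitrogen. A phenyl group stands on C8, and C2 carries one hydrogen. The one bond that breaks is C3-C1, between the carbonyl carbon and the saturated carbon. No bond forms between atoms that are unbonded in the reactant. C3-C2 rises to a double bond. C8-C1 rises to a double bond. C2-C8 drops to a single bond. The product is an open chain with C3 at one end, as the ketene carbon doubly bonded to both the oxygen and C2. The stereocentre at C1 is gone, and C1 is now an alkene carbon. The new double bond C8-C1 has a defined geometry as drawn, with C2 and the pyridyl group on the same side. The two molecules are isomers, one on each side of the arrow. In this class one molecule becomes another; the two reaction energies told here are taken between the minima at the two ends of the path, as the product side's energy less the reactant side's; a single level serves throughout, B3LYP-D3(BJ)/def2-SVP in the gas phase, for geometries and harmonic frequencies too. A correction of -1.1 kcal/mol leads from this step's reaction energy of 0.3 kcal/mol in electronic energy to -0.8 kcal/mol with zero-point energy. Zero-point energy is what vibrations hold even at absolute zero; the number of molecules stays the same, so no free motion is traded for vibration: the correction comes from vibrations that have grown stiffer or softer. Taking every class together, over 550 computed steps in which one molecule becomes another, none larger than 23 non-hydrogen atoms, +0.3 kcal/mol is the median correction, and from -1.0 kcal/mol to +2.1 kcal/mol lie four in five; for any such step of a class not counted here the electronic reaction energy stands as the estimate; margin 1.8 kcal/mol. Narrowed to this class (127 counted steps) the median correction is -0.9 kcal/mol and four in five fall between -1.3 kcal/mol and -0.5 kcal/mol; this step's own correction lies inside that range. To estimate the reaction energy with zero-point energy of a further step of this class, take 0.9 kcal/mol off its electronic reaction energy and allow 0.4 kcal/mol (how far that range reaches from its median); a margin here is on the correction alone, not on the reaction energy's own accuracy. Here the rule by the count of molecules leaves 0.3 kcal/mol as it stands, and the calculation gives -0.8 kcal/mol: a gap of 1.1 kcal/mol, inside that rule's margin of 1.8 kcal/mol. By the class's rule the estimate is 0.3 kcal/mol less 0.9 kcal/mol, or -0.6 kcal/mol: a gap of 0.2 kcal/mol to the computed -0.8 kcal/mol, inside that rule's margin of 0.4 kcal/mol; of the two the class's rule lands nearer.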